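`C1CC1[N+:5](=[CH2:4])[O-:1].O=C[CH:8]=[CH2:2]`

Start with what sits on the atoms that react. In the nitrone, N5 carries a cyclopropyl ring, is double-bonded to C4 and holds the positive charge. O1 sits on N5 and holds the negative charge, and C4 is a plain methylene end with two hydrogens. In the other partner, C2 is a methylene end too, double-bonded to C8, and C8 carries the formyl group. The reaction as drawn is `C1CC1[N+:5](=[CH2:4])[O-:1].O=C[CH:8]=[CH2:2]>>O=C[C@@H:8]1[O:1][N:5](C2CC2)[CH2:4][CH2:2]1`.

The step drawn here, read from left to right, is a 1,3-dipolar cycloaddition of a nitrone to an alkene.

Two bonds must form: C4-C2 joins the two methylene ends, and O1-C8 joins the oxygen to the carbon with the formyl group. C4-N5 drops to a single bond, and C2-C8 drops to a single bond. The drawn product has a five-membered ring made of O1, N5, C4, C2 and C8. In that product N5 is neutral, with single bonds to O1, C4 and the cyclopropyl ring, and the formal charges are gone. The cyclopropyl ring and the formyl group are drawn unchanged on both sides. The transition state treated here is endo, with the formyl group as the reference, and s-cis, and its reacting atoms form a ring of five atoms.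

Before any numbers, a word on the terms: unless the sentence names something else, read every energy as electronic energy at B3LYP-D3(BJ)/def2-SVP in the gas phase and every barrier as measured from the complex of the two partners. By bond order is meant the Wiberg bond order in the IAO basis.

The atoms to watch are C4 with C2, and O1 with C8. 24% of the way along the stretch of the path in which the bonds change, the electronic energy at B3LYP-D3(BJ)/def2-SVP in the gas phase lies 6.6 kcal/mol above the complex of the two partners; C4-C2 measures 2.38 Å (bond order 0.19), O1-C8 measures 2.49 Å (0.10).

Where does the transition state lie? The transition state lies at 42% of the stretch of the path in which the bonds change.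

How high is it? The calculation gives a barrier of 9.3 kcal/mol at B3LYP-D3(BJ)/def2-SVP in the gas phase, in electronic energy, above the complex of the two partners. Beside it stands a barrier of 13.8 kcal/mol at ωB97M-V/def2-TZVP//B3LYP-D3(BJ)/def2-SVP in the gas phase, in electronic energy, above the complex of the two partners.

Which of the two new bonds has come further at that saddle point? At the transition state, O1-C8 is less advanced than C4-C2.

How far have the two forming bonds got by then? At the transition state the two forming bonds stand, on average, at 35% of their change in bond order; under 40% counts as early and over 60% as late, so it is early; the per cent of the stretch measures something else, the place on the way.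

Do C4-C2 and O1-C8 change together, or one after the other? Along the path C4-C2 changes before O1-C8. C4-C2 is half changed at 43% of the stretch of the path in which the bonds change, and O1-C8 is half changed at 71% of that stretch. The path runs in one stage.

Back to the same two pairs of atoms, C4 with C2 and O1 with C8. 100% of the way along the stretch of the path in which the bonds change, the electronic energy at B3LYP-D3(BJ)/def2-SVP in the gas phase lies 13.6 kcal/mol below the complex of the two partners; C4-C2 measures 1.56 Å (bond order 0.97), O1-C8 measures 1.53 Å (0.86). The path goes on beyond the point at 100% of that stretch: the energy there is still 6.1 kcal/mol above the minimum at the product end of the path. Over the whole step, the calculation arrives at a -19.7 kcal/mol reaction energy at B3LYP-D3(BJ)/def2-SVP in the gas phase, in electronic energy, between the minima at the two ends of the path.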